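`[H]/N=[CH:6]\[CH:8](O)[CH2:1][NH2:9]`

Notes to self on this fragmentation. The ring where everything happens is made of C6, C8, C1 and N9, and at the saddle point these reacting atoms form a ring of four. Start from the reactant `[H]/N=[CH:6]\[CH:8](O)[CH2:1][NH2:9]`. C6 is the imine carbon. It is bonded to C8, the carbon that carries the hydroxyl group. C8 is bonded to the methylene carbon C1, and C1 carries the amino nitrogen N9. So the chain runs C6, C8, C1, N9, and its two ends are not bonded in the reactant.

Now the products: `O[CH:8]=[CH2:1]` and `[H]/N=[CH:6]\[NH2:9]`. In the second one N9 sits directly on C6, which means N9-C6 forms. The two carbon pieces are separate molecules, which means C8-C6 breaks. The amino group has left the methylene carbon, which means C1-N9 breaks. What stays behind is the two-carbon piece with its hydroxyl group, where C8-C1 rises to a double bond. Whole step: `[H]/N=[CH:6]\[CH:8](O)[CH2:1][NH2:9]>>O[CH:8]=[CH2:1].[H]/N=[CH:6]\[NH2:9]`. In words, the amino group moves from one end of the chain to the other and the middle is released as an enol.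

Two single bonds are given up, one is made, and one is drawn double in the product. How high is the barrier for that? And how does the number depend on the level named with it?

Convention before any energy: what follows is electronic energy at B3LYP-D3(BJ)/def2-SVP in the gas phase wherever nothing else is named, with each barrier counted from the minimum at the reactant end of the path. That is also the level at which the saddle point and the minima on both sides were optimised; every other level below is a single point on those structures.

For the barrier of the amino shift, the barrier in electronic energy above the minimum at the reactant end of the path in the gas phase, always with the saddle point and the minima on both sides as optimised at B3LYP-D3(BJ)/def2-SVP, comes to 69.5 kcal/mol at B3LYP-D3(BJ)/def2-SVP, 70.0 kcal/mol at B3LYP/def2-SVP, 73.8 kcal/mol at M06-2X/def2-TZVP and 73.5 kcal/mol at ωB97M-V/def2-TZVP.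

Now the shifts, one at a time, starting with the level that shares the basis set of the optimisation. Here going from B3LYP-D3(BJ)/def2-SVP to B3LYP/def2-SVP//B3LYP-D3(BJ)/def2-SVP, in electronic energy in the gas phase, moves the barrier, counted from the minimum at the reactant end of the path, by 0.5 kcal/mol, which counts as about the same. For the balance of the step, this level has a reaction energy of -7.1 kcal/mol in electronic energy between the minima at the two ends of the path at B3LYP/def2-SVP//B3LYP-D3(BJ)/def2-SVP in the gas phase, next to a reaction energy of -4.8 kcal/mol in electronic energy between the minima at the two ends of the path at B3LYP-D3(BJ)/def2-SVP in the gas phase.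

Next the two levels with the other basis set. For one of them, going from B3LYP-D3(BJ)/def2-SVP to M06-2X/def2-TZVP//B3LYP-D3(BJ)/def2-SVP, in electronic energy in the gas phase, raises the barrier, counted from the minimum at the reactant end of the path, by 4.3 kcal/mol. Its single points yield a reaction energy of 0.1 kcal/mol in electronic energy between the minima at the two ends of the path at M06-2X/def2-TZVP//B3LYP-D3(BJ)/def2-SVP in the gas phase.

For the remaining level, going from B3LYP-D3(BJ)/def2-SVP to ωB97M-V/def2-TZVP//B3LYP-D3(BJ)/def2-SVP, in electronic energy in the gas phase, raises the barrier, counted from the minimum at the reactant end of the path, by 4.0 kcal/mol. The two ends of the path are then separated by a reaction energy of 0.2 kcal/mol in electronic energy between the minima at the two ends of the path at ωB97M-V/def2-TZVP//B3LYP-D3(BJ)/def2-SVP in the gas phase.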